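Notes to self on a four-atom ring closure. What the forecaster could see: the open chain `N/[N:1]=[CH:4]/[CH:7]=[N:5]/O`, the closed product `N[n:1]1[n:5](O)[cH:7][cH:4]1`, which bonds change, and the method to be used. What it could not see: any energy, any length, any bond order from the calculation.

Reading the drawings myself. The chain runs N1, C4, C7, N5, with an amino group on N1 and a hydroxy group on N5. In the product the two end nitrogens are joined, so a four-membered ring closes. N5-N1 forms. The other three bonds of the chain stay in place as ring bonds.

Now the forecast. The forecaster reasoned that the two end nitrogens swing toward each other while the chain reorganises into the ring. It expected the small ring to be costly to make, so the reaction should cost energy overall. From that cost the forecaster inferred that the transition state would lie close to the product, with the new bond already advanced. The forecaster argued that joining two nitrogens should pay back less than joining two carbons, because the lone pairs on the two atoms would repel as the ends approach. It thought that the amino and hydroxy groups would add further lone-pair density next to the forming bond and make the approach more repulsive. The forecaster judged that the transition state would also have to pay for lost conjugation along the chain, and that the two substituents would offer no useful compensation. The barrier should therefore lie above that of the all-carbon analogue. The N5-N1 distance at the saddle point was expected to lie between a nonbonded contact and the final single bond.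

On to the calculation. One convention before any energy: barriers are counted from the minimum at the reactant end of the path; unless something else is named they are given in electronic energy, in the gas phase, at ωB97M-V/def2-TZVP//B3LYP-D3(BJ)/def2-SVP. For the climb out of the open chain the computed value is a barrier of 44.2 kcal/mol in electronic energy above the minimum at the reactant end of the path at ωB97M-V/def2-TZVP//B3LYP-D3(BJ)/def2-SVP in the gas phase. The blind forecast of 48.0 kcal/mol for the barrier in electronic energy above the minimum at the reactant end of the path at ωB97M-V/def2-TZVP//B3LYP-D3(BJ)/def2-SVP in the gas phase was 3.8 kcal/mol too high. The whole step comes with a reaction energy of 40.5 kcal/mol in electronic energy between the minima at the two ends of the path at ωB97M-V/def2-TZVP//B3LYP-D3(BJ)/def2-SVP in the gas phase, and the path has a single stage.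

Next the geometry of the new bond. The optimised saddle point has N5-N1 measuring 1.76 Å at the transition state, and the ring minimum has N5-N1 measuring 1.57 Å at the product end of the path. As to that saddle-point distance: the blind forecast of 1.92 Å for N5-N1 at the transition state was 0.16 Å too long.

Then the bonding in the four-atom ring of reacting atoms. A note on definitions: bond orders are Wiberg bond orders in the IAO basis and charges are IAO charges, at B3LYP-D3(BJ)/def2-SVP. The saddle point shows an N5-N1 bond order of 0.66 at the transition state and a C7-C4 bond order of 1.68. The two carbon-nitrogen bonds come with a C7-N5 bond order of 1.15 and a C4-N1 bond order of 1.14. For the new bond, N5-N1 stands at 77% of its change in bond order. Where the saddle point sits along the path: the blind forecast that the transition state would be late holds: the transition state is late.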